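`C=C(C)[NH:3][C:2]1(C)[N:6]=[CH:7]1`

On the reacting carbon C2 sit a methyl group and the amine nitrogen N3, and the neighbouring ring carbon C7 bears one hydrogen, as the drawn reaction has it: `C=C(C)[NH:3][C:2]1(C)[N:6]=[CH:7]1>>C=C(C)[NH:3][CH:7]1[N:6]=[C:2]1C`. A class here gathers steps in which the same bonds change; in this step a carbon-nitrogen bond forms, a carbon-nitrogen bond breaks, a carbon-nitrogen single bond becomes a double bond and a carbon-nitrogen double bond becomes a single bond; its fellow members are steps that start from one molecule, from a public data set, recomputed here. In the steps of one class the same bonds change and the same ones share an atom; the members have at most 10 non-hydrogen atoms. The starting molecule `C=C(C)[NH:3][C:2]1(C)[CH:7]=[N:6]1` is an azirine: a three-membered ring of C2, N6 and C7, with a double bond between N6 and C7. C2 is the saturated ring carbon, with four single bonds: to the methyl group, to N3, to N6 and to C7. Besides C2, N3 bears one hydrogen and an isopropenyl group, whose attached carbon carries a methyl group and a double bond to a terminal methylene. N6 bears no hydrogen and no substituent outside the ring. The C2-N3 bond breaks and the new N3-C7 bond forms. C7-N6 drops to a single bond, and C2-N6 rises to a double bond. The product `C=C(C)[NH:3][CH:7]1[N:6]=[C:2]1C` is again an azirine, with its new ring double bond between C2 and N6. C7 now bears N3 and its hydrogen, and C2 bears the methyl group as its one substituent outside the ring. Barriers from the minimum at the reactant end of the path, in electronic energy, in the gas phase, on geometries optimised at B3LYP-D3(BJ)/def2-SVP. The barrier of this step: 62.1 kcal/mol at B3LYP-D3(BJ)/def2-SVP; 64.9 kcal/mol at ωB97M-V/def2-TZVP; the move, +2.8 kcal/mol. For that change the class's median is -1.3 kcal/mol over 116 steps computed alike; eight of ten lie between -3.4 kcal/mol and +0.4 kcal/mol; this step lies over the upper end of that span. A median move of -1.3 kcal/mol is less than the scatter around it: the allowance counts for more than the median; for a next step of this class computed alike, add the class's median to its barrier at B3LYP-D3(BJ)/def2-SVP and allow 2.1 kcal/mol either way for the barrier at ωB97M-V/def2-TZVP: eight of ten or more of the counted steps lay inside. With nothing added this step's barriers at B3LYP-D3(BJ)/def2-SVP and at ωB97M-V/def2-TZVP lie 2.8 kcal/mol apart; once the median is added the distance is 4.1 kcal/mol (the sum: 60.8 kcal/mol): outside the allowance; on this step the median added makes the miss larger, not smaller. The 116 steps counted include this step.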